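The forecaster could see only the drawn structures, the list of bonds that change, and the level and medium of the calculation; no energy, no distance and no bond order was at hand. The reactants are `CC(=O)O` and `C=NO`, and the whole step, with labels on the reacting atoms, is `C[C:7](=[O:5])[OH:2].O[N:8]=[CH2:4]>>C[CH:7]1[O:5][CH2:4][N:8](O)[O:2]1`. The product `C[CH:7]1[O:5][CH2:4][N:8](O)[O:2]1` is a single molecule with a five-membered ring made of C7, O5, C4, N8 and O2. In the reactants H2 sits on O2, C7 carries a double bond to O5, and C4 carries a double bond to N8. In the product C7-H2 is a new bond, O2-N8 is a new bond, O5-C4 is a new bond, and O2-H2 is lost. C4-N8 drops to a single bond, and C7-O5 drops to a single bond as well. The six reacting atoms form a ring at the transition state.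

The forecaster reasoned that a stable acid and a stable second partner offer nothing primed to react. It reasoned that the saturated ring product has no special stabilisation, so that there should be no thermodynamic pull on the barrier. To the forecaster the hydrogen shift was the most demanding motion. The forecaster pictured H2 moving between two directly bonded atoms in a tight cyclic arrangement, and it thought that C7 would have to give up its double bond at the same moment. The forecaster judged that the methyl group on C7 would do nothing to ease the migration, and it thought that the hydroxyl group on N8 would reduce the willingness of nitrogen to bond to O2. From all this a very high barrier was expected. For the geometry, the hydrogen was expected to lie roughly in the middle between its two partners, with the old bond stretched and the new one not closed. The forecaster argued that bonds would form and break to like degrees, and it expected a product not much more stable than the reactants, so that the transition state should be central.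

Now the geometry of the saddle point. The calculation gives lengths of 1.20 Å for C7-H2 and 1.98 Å for O2-N8 and 2.13 Å for O5-C4 and 1.53 Å for O2-H2 at the transition state. A word on the measures used next: bond orders are Wiberg bond orders in the IAO basis and charges are IAO charges, at B3LYP-D3(BJ)/def2-SVP on the data set's geometries. On the hydrogen: O2-H2 stands at 77% of its change in bond order at the transition state, and C7-H2 stands at 64% of its change in bond order. On the two ring-closing bonds between heavy atoms: O2-N8 stands at 37% of its change in bond order, and O5-C4 stands at 32% of its change in bond order. The bonds thus form and break less evenly than the forecaster expected, with the hydrogen shift ahead of the ring closure. The calculation finds that at the transition state, O2-N8 and O5-C4 are about equally far along. Set against the hydrogen's new bond, at the transition state, O2-N8 is less advanced than C7-H2. Over the whole set, on average the four forming and breaking bonds stand at 53% of their change in bond order at the transition state. The two former double bonds appear as C4-N8 with a bond order of 1.57 and C7-O5 with a bond order of 1.32.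

The question of height comes next, and for it a convention is needed: energies are given in electronic energy at B3LYP-D3/TZVP in the gas phase, unless something else is named, and a barrier is counted from the separate reactants, each as the data set optimised it on its own. The RGD1 data set reports no path followed from this saddle point at a DFT level; it assigned the saddle point to this reaction with a trained classifier; the energies, at B3LYP-D3/TZVP, are the set's own, and the bond orders and charges are ours, at B3LYP-D3(BJ)/def2-SVP on the set's geometries. The calculation gives a 96.4 kcal/mol barrier in electronic energy at B3LYP-D3/TZVP in the gas phase (above the separate reactants, each as the data set optimised it on its own). For the balance of the two sides it gives a reaction energy in electronic energy at B3LYP-D3/TZVP in the gas phase (between the molecules of the two sides, each as the data set optimised it on its own) that comes to 34.9 kcal/mol. At this level the calculation thus puts the product higher, relative to the separate reactants, than the forecast suggested. For the way back it gives a 61.4 kcal/mol reverse barrier in electronic energy at B3LYP-D3/TZVP in the gas phase (above the product as the data set optimised it on its own).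

The verdicts come item by item. On the barrier: the blind forecast of 55.0 kcal/mol for the barrier in electronic energy at B3LYP-D3/TZVP in the gas phase (above the separate reactants, each as the data set optimised it on its own) lies 41.4 kcal/mol under the calculated value. On the new bond to hydrogen: the blind forecast of 1.40 Å for C7-H2 at the transition state is 0.20 Å longer than the calculated value. On the old bond to hydrogen: the forecast of 1.25 Å for O2-H2 is 0.28 Å shorter than the calculated value. On the position of the transition state: the blind forecast that the transition state would be central holds: the transition state is central.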